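`O=c1o[cH:4][cH:8][cH:1][cH:9]1.C1CC1[CH:7]=[CH2:5]>>O=C1O[C@@H:4]2[CH:8]=[CH:1][C@H:9]1[C@@H:7](C1CC1)[CH2:5]2`

`O=c1o[cH:4][cH:8][cH:1][cH:9]1.c1cc([CH:7]=[CH2:5])cs1>>O=C1O[C@@H:4]2[CH:8]=[CH:1][C@H:9]1[C@@H:7](c1ccsc1)[CH2:5]2`

Taken from left to right as drawn, the one reaction is a Diels-Alder reaction of a 2-pyrone with an alkene and so is the other.

One swap separates the two reactions: the group on C7 is a cyclopropyl ring in the cyclopropyl member and a 3-thienyl ring in the 3-thienyl member. Left-hand side in both: two separate molecules, the pyrone, whose ring runs from the ring oxygen through C4, C8, C1 and C9 to the carbonyl carbon, and an alkene with C7 double-bonded to the methylene end C5. Right-hand side in both: one molecule, a bridged bicyclic lactone. It has two bonds the left-hand side lacks, C9-C7 and C4-C5, and these close a bridge of C7 and C5 across the former pyrone ring. Write the pyrone with double bonds between C9 and C1 and between C8 and C4: C9-C1 drops to a single bond, C8-C4 drops to a single bond, and C1-C8 rises to a double bond. C7-C5 drops to a single bond as well. No bond breaks. The changed group sits on C7 on each side, directly on an atom whose bonds change: on the left C7 is an alkene carbon bonded to C5, on the right it is bonded to C5 and C9.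

Two reaction energies within 1.0 kcal/mol of each other are too close to call; otherwise the more negative one is named as the lower; structures are not part of the comparison: reactants and products are those of B3LYP-D3(BJ)/def2-SVP, and so are the harmonic frequencies; one definition serves both members: right-hand side less left-hand side, taken between the separate, relaxed molecules of the two sides; only the kind of energy changes; level and medium stay B3LYP-D3(BJ)/def2-SVP and the gas phase; free energy is meant at 298.15 K, with each molecule as an ideal gas at 1 atm; two molecules end as one in both reactions: translation and rotation are given up for vibration, a loss of entropy that the free energy counts and the electronic energy does not.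

Taken in electronic energy, the reaction energy is -25.6 kcal/mol in the cyclopropyl member's case and -23.0 kcal/mol in the 3-thienyl member's; the difference comes to 2.6 kcal/mol, and the lower value belongs to the cyclopropyl member.

The cyclopropyl member's reaction energy in free energy amounts to -7.0 kcal/mol, the 3-thienyl member's to -4.5 kcal/mol, so that the cyclopropyl member lies 2.5 kcal/mol lower.

The 3-thienyl member's reaction energy less the cyclopropyl member's equals the energy of an exchange on paper, in which the 3-thienyl member's reaction runs forwards and the cyclopropyl member's backwards.

Between electronic energy and free energy the shifts in reaction energy are +18.6 kcal/mol for the cyclopropyl member, +18.5 kcal/mol for the 3-thienyl member; that takes the difference from +2.6 kcal/mol to +2.5 kcal/mol: a change of 0.1 kcal/mol.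

From 125 reactions of this class 178 pairs were formed and counted: a pair's difference changes by a median of 0.3 kcal/mol, against 18.7 kcal/mol for a reaction energy alone, both as sizes; in eight pairs out of ten the change is 0.7 kcal/mol or less; for the 124 pairs that can be ranked in electronic energy, the ranking in free energy is the same in 109, reversed in none and too close to call in 15; this pair was itself counted.

If the pair is a new one of this class, take the difference as it stands in electronic energy and use that value in free energy: eight pairs out of ten stay within 0.7 kcal/mol; of the 124 ranked pairs the ranking survives in 109; the 0.3 kcal/mol of a difference compares with 18.7 kcal/mol for a reaction energy on its own: at least double; the counts compare one setting with the other and give no verdict on the harmonic treatment.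

Carried over unchanged, this pair's difference would be off by 0.1 kcal/mol, within the 0.7 kcal/mol allowed; the ranking is the same both times: the cyclopropyl member lies lower in electronic energy and in free energy.

How often such an estimate holds was counted on some computed cases of the class; for further cases it may hold less often.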